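At the reactant end of the path stand the diazo compound `C[Si](C)(C)C=[N+]=[N-]` and the alkyne `COC(=O)C#CC(F)(F)F`. With the reacting atoms labelled, the step on the page is `C[Si](C)(C)[CH:5]=[N+:4]=[N-:9].COC(=O)[C:3]#[C:1]C(F)(F)F>>COC(=O)[C:3]1=[C:1](C(F)(F)F)[C@H:5]([Si](C)(C)C)[N:4]=[N:9]1`. The step drawn here, read from left to right, is a 1,3-dipolar cycloaddition of a diazo compound to an alkyne.

Start with the diazo compound. C5 carries one hydrogen and a trimethylsilyl group, and it is joined to N4, which bears the formal positive charge. The chain stops at N9, which bears the formal negative charge. In the alkyne, C3 carries the methyl ester group and C1 carries the trifluoromethyl group, with the triple bond C1-C3 between them.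

The product as drawn has a ring of five atoms: C1, C3, N9, N4 and C5. Two new bonds close it. C5-C1 forms between the carbon with the silicon group and the carbon with the trifluoromethyl group. N9-C3 forms between the end nitrogen and the carbon with the ester group. Each partner gives two atoms to these bonds: C5 and N9 from the diazo compound, C1 and C3 from the alkyne. N4 sits between C5 and N9 and takes part in neither new bond. On the drawing, C1-C3 drops to a double bond and C5-N4 drops to a single bond.

Now to the path itself. What follows is electronic energy at B3LYP-D3(BJ)/def2-SVP in the gas phase wherever nothing else is named, with each barrier counted from the complex of the two partners. By bond order is meant the Wiberg bond order in the IAO basis.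

The atoms to watch are C5 and C1, then N9 and C3. 24% into the stretch of the path in which the bonds change, the electronic energy at B3LYP-D3(BJ)/def2-SVP in the gas phase stands at 9.5 kcal/mol above the complex of the two partners; C5-C1 is 2.33 Å long (bond order 0.21), N9-C3 is 2.59 Å long (0.11).

How high is the climb? It comes out as a 10.6 kcal/mol barrier in electronic energy above the complex of the two partners at B3LYP-D3(BJ)/def2-SVP in the gas phase. Beside it stands an 11.9 kcal/mol barrier in electronic energy above the complex of the two partners at ωB97M-V/def2-TZVP//B3LYP-D3(BJ)/def2-SVP in the gas phase.

Where does the transition state lie? The transition state lies at 36% of the stretch of the path in which the bonds change. Judged by how far the bond changes have come, the transition state is early.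

Do C5-C1 and N9-C3 change together or one after the other? Along the path C5-C1 changes before N9-C3. C5-C1 reaches half of its change at 47% of the stretch of the path in which the bonds change, and N9-C3 reaches half of its change at 68% of that stretch.

Now look again at C5-C1 and N9-C3. 50% into the stretch of the path in which the bonds change, the electronic energy at B3LYP-D3(BJ)/def2-SVP in the gas phase stands at 6.8 kcal/mol above the complex of the two partners; C5-C1 is 1.90 Å long (bond order 0.63), N9-C3 is 2.30 Å long (0.36).

At 50% of that stretch the path is not yet at its end: the energy there lies 60.8 kcal/mol above the minimum at the product end of the path. The step comes out with a reaction energy of -54.0 kcal/mol in electronic energy between the minima at the two ends of the path at B3LYP-D3(BJ)/def2-SVP in the gas phase.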